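Which bonds change in `COB(OC)[C@@H:4]1[CH:5]=[CH:6][CH2:8]1>>COB(OC)/[CH:4]=[CH:5]/[CH:6]=[CH2:8]`, and how high is the barrier of this step?

A dimethoxyboryl group sits on C4, the one ring carbon with a substituent beyond hydrogen, and C4 is drawn as a stereocentre, while C5 and C6 each carry one hydrogen and C8 carries two. As drawn, from left to right, this step is an electrocyclic ring opening of a cyclobutene.

The ring of the reactant has four carbon atoms and one double bond. Read round the ring, C4 is bonded to C5, C5 to C6 by the double bond, C6 to C8, and C8 back to C4. Boron stands outside the ring, bonded to C4 and to the oxygen atoms of its two methoxy groups. The atoms that react are C4, C5, C6 and C8, the whole ring; boron and its two oxygen atoms stand on no bond that changes.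

One bond breaks: C4-C8 breaks, the ring bond between the carbon that bears boron and the carbon that bears two hydrogens. C5-C6, the double bond of the reactant, drops to a single bond. C4-C5 rises to a double bond, and C6-C8 rises to a double bond. No atom enters or leaves, so reactant and product are isomers.

The product has no ring: it is an open chain of four carbons, a diene, in which C4 now bears boron and one hydrogen, and C8 is a methylene end. The new double bond C4-C5 is drawn trans, with boron and C6 on opposite sides, and the stereocentre at C4 is gone.

Barriers from the reactant at its lowest located minimum, in electronic energy, in the gas phase, on geometries optimised at B3LYP-D3(BJ)/def2-SVP. Between B3LYP-D3(BJ)/def2-SVP and ωB97M-V/def2-TZVP this step's barrier moves by +3.0 kcal/mol: from 31.0 kcal/mol to 34.0 kcal/mol. The class's own record, 208 steps computed alike: a median move of +3.4 kcal/mol, eight of ten from +1.7 kcal/mol to +4.7 kcal/mol: this step lies inside that span. A next step of this class computed alike: its barrier at B3LYP-D3(BJ)/def2-SVP plus the class's median, give or take 1.7 kcal/mol, is what to expect at ωB97M-V/def2-TZVP: it held in eight of ten or more of these steps. For this step the sum is 34.4 kcal/mol and the barrier at ωB97M-V/def2-TZVP 34.0 kcal/mol: 0.4 kcal/mol apart, within the allowance.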